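Notes to self, one step. Groups first, read off `Clc1ccc([C@H:1]2[CH:5]=[CH:9][S:8]2)cc1>>Clc1ccc(/[CH:1]=[CH:5]/[CH:9]=[S:8])cc1`: C1 carries a para-chlorophenyl group and one hydrogen and is the one stereocentre on the left side; C5 and C9 carry one hydrogen each. As drawn, from left to right, this step is a four-electron ring opening of a 2H-thiete. The left molecule is a four-membered ring with one sulfur: C1, C5, C9 and S8 in that sequence, C5 and C9 joined by the double bond, and S8 closing back onto C1. The right molecule is an open chain, the para-chlorophenyl group on C1, then C5, C9 and S8, with S8 the terminal sulfur of a thioaldehyde group at C9. S8-C1 breaks, the one bond that is gone. No pair of atoms is newly bonded on the right. C1-C5 rises to a double bond, C9-C5 drops to a single bond, and S8-C9 rises to a double bond. The stereocentre at C1 is gone on the right, and the C1-C5 double bond is drawn trans, with the para-chlorophenyl group across from C9. S8 ends with one neighbour, C9. The two levels differ in how the energy is computed, not in the structures: the geometries are those of B3LYP-D3(BJ)/def2-SVP; reaction energies are differences between the reactant and the product, each at its lowest located minimum; all energies are electronic energies in the gas phase. For this step the calculation gives a reaction energy of -8.9 kcal/mol at M06-2X/def2-TZVP and of -6.8 kcal/mol at ωB97M-V/def2-TZVP; that is a shift of +2.1 kcal/mol. For this class (106 counted steps), the shift has its median at +1.4 kcal/mol; +0.6 kcal/mol to +2.1 kcal/mol holds eight of ten; this step, one of those counted, lies at the upper end of that span. On a further step of the class, its reaction energy at M06-2X/def2-TZVP plus 1.4 kcal/mol stands for the one at ωB97M-V/def2-TZVP, allowing 0.8 kcal/mol, that span's farthest reach from its median; that margin is on the change of level alone; 0.8 kcal/mol of margin on a median of 1.4 kcal/mol is more than half: what carries to a further step is the direction of the shift more than its size. Worked on this step, -8.9 kcal/mol plus 1.4 kcal/mol makes -7.5 kcal/mol; the calculation at ωB97M-V/def2-TZVP has -6.8 kcal/mol; the two values lie 0.7 kcal/mol apart, inside the margin; without the median shift the two values lie 2.1 kcal/mol apart.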